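The bonds to make in `CC(C)/[CH:3]=[S+:4]/[O-:9].C[C:6]#[C:8]Br>>CC(C)[C@@H:3]1[S:4][O:9][C:6](C)=[C:8]1Br` are C3-C8 and O9-C6, and the two multiple bonds in play are C3-S4 and C8-C6. The step drawn here, read from left to right, is a 1,3-dipolar cycloaddition of a sulfine (a thiocarbonyl oxide) to an alkyne.

Start with the sulfine, `CC(C)/[CH:3]=[S+:4]/[O-:9]`. C3 carries one hydrogen and an isopropyl group and is double-bonded to S4. S4 carries a formal plus charge and is also bonded to O9, which carries a formal minus charge, so the molecule as a whole is neutral. This molecule brings three atoms in a row, C3, S4 and O9, with C3 and O9 at the two ends. The alkyne, `C[C:6]#[C:8]Br`, brings two atoms, C6 and C8, joined by a triple bond. C6 carries a methyl group and C8 carries a bromine atom.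

The pairing as drawn: C3 bonds to C8, the bromine end of the alkyne, and O9 bonds to C6, the methyl end. C3-S4 drops to a single bond and C8-C6 drops to a double bond. S4-O9 is drawn single on both sides of the arrow, and both formal charges are gone on the right.

What is new in the product, `C[C:6]1=[C:8](Br)[C@H:3](C(C)C)[S:4][O:9]1`, is a five-membered ring running C3, S4, O9, C6, C8, with the C8-C6 double bond inside it. C3 now bears four different substituents and is drawn as a stereocentre, while C6 keeps its methyl group and C8 its bromine atom.

Counted from the separated molecules: electronic energies, gas phase, geometries from B3LYP-D3(BJ)/def2-SVP throughout. At B3LYP-D3(BJ)/def2-SVP this step's barrier is 9.5 kcal/mol, at B3LYP-D3(BJ)/def2-TZVP 17.2 kcal/mol: a move by +7.7 kcal/mol. For that change the class's median is +8.2 kcal/mol over 511 steps computed alike; eight of ten lie between +6.9 kcal/mol and +9.8 kcal/mol; this step lies inside that span. For a next step of this class computed alike: add the class's median to the barrier at B3LYP-D3(BJ)/def2-SVP and allow for 1.6 kcal/mol: so near the sum came to the barrier at B3LYP-D3(BJ)/def2-TZVP in eight of ten or more of these steps. Tried on this step: 17.7 kcal/mol expected, 17.2 kcal/mol found at B3LYP-D3(BJ)/def2-TZVP: off by 0.5 kcal/mol, inside the allowance.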